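The azide `CC[N:2]=[N+:9]=[N-:1]` carries an ethyl group on N2, the nitrogen at one end of its chain of three nitrogens, while N1 at the other end bears no substituent and N9 stands between them. The alkyne `Fc1cc(F)cc([C:4]#[CH:8])c1` has a difluorophenyl ring on C4, and C8 at the other end of the triple bond carries a hydrogen. Two new bonds must join the ends of the azide to these two carbons, and a five-membered ring closes. The azide can lie across the triple bond in two ways. One puts the substituted carbon at the substituted nitrogen: `CC[N:2]=[N+:9]=[N-:1].Fc1cc(F)cc([C:4]#[CH:8])c1>>CC[n:2]1[n:9][n:1][cH:8][c:4]1-c1cc(F)cc(F)c1`. Here N2-C4 and N1-C8 form, and the aryl ring ends up on the ring atom next to the ethyl-bearing nitrogen. The other puts the substituted carbon at the terminal nitrogen: `CC[N:2]=[N+:9]=[N-:1].Fc1cc(F)cc([C:4]#[CH:8])c1>>CC[n:2]1[n:9][n:1][c:4](-c2cc(F)cc(F)c2)[cH:8]1`. Here N2-C8 and N1-C4 form, and the aryl ring ends up on the ring atom bonded to N1. The same five atoms make up the ring on both paths, and the pairing is what differs.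

From the structures alone, the forecaster reasoned that the comparison would come down to electronic matching at the two ends against the cost of setting the aryl ring beside the ethyl group. The forecaster mistook N1 for the nucleophilic end of the azide and N2 for the electrophilic end, when in an azide the substituted nitrogen is the nucleophilic end and the terminal nitrogen the electrophilic one. The forecaster assumed that the accepting orbital of the alkyne would concentrate on C8 and its donating orbital toward C4, the latter probably a mistake, since in an aryl alkyne the donating orbital too is usually larger on the terminal carbon. From those assumptions the forecaster reasoned that the pairing would suit the path with N1 at C8 and N2 at C4, though the forecaster judged that an aryl ring would polarise the alkyne only weakly. The same path should also bring the aryl ring and the ethyl group into adjacent positions, and the forecaster thought that this penalty would be slight too. The forecaster expected that the two effects would oppose each other at similar size, so that the two barriers would be essentially the same, with a small gap left between them.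

The level is ωB97M-V/def2-TZVP//B3LYP-D3(BJ)/def2-SVP in the gas phase, the energies are given in electronic energy and a barrier is counted from the separated molecules, unless something else is named. On the two barriers, the blind forecast that the two barriers would come out about the same does not hold: the barrier in electronic energy above the separated molecules at ωB97M-V/def2-TZVP//B3LYP-D3(BJ)/def2-SVP in the gas phase on the substituted carbon at terminal nitrogen path, 19.3 kcal/mol, is higher than that on the substituted carbon at substituted nitrogen path, 17.8 kcal/mol. As for the size of the gap, the blind forecast of 0.5 kcal/mol for the gap between the two barriers in electronic energy above the separated molecules at ωB97M-V/def2-TZVP//B3LYP-D3(BJ)/def2-SVP in the gas phase came out 1.0 kcal/mol too small.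

Each path passes through a transition state in which the reacting atoms form a ring of five atoms. By bond order is meant the Wiberg bond order in the IAO basis, by charge the IAO charge, at B3LYP-D3(BJ)/def2-SVP. How far have the new bonds come at each saddle point? The transition state is early in both paths. With N2 at C4, N2-C4 has made 20% of its change in bond order at the transition state of the substituted carbon at substituted nitrogen path, and N1-C8 has made 24% of its change in bond order. At the transition state of the substituted carbon at substituted nitrogen path, N1-C8 and N2-C4 are about equally far along. On the rival path, where N2 meets C8, N2-C8 has made 24% of its change in bond order at the transition state of the substituted carbon at terminal nitrogen path, and N1-C4 has made 19% of its change in bond order. N2-C8 and N1-C4 are about equally far along at the transition state of the substituted carbon at terminal nitrogen path.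

Charges at the two saddle points come next, beginning with the azide ends. The two paths are about the same in the charge on N2 and the charge on N1, all at the transition state. The two alkyne carbons are the atoms to look at now. The path with N2 at C4 shows -0.03 e on C4 at the transition state of the substituted carbon at substituted nitrogen path and -0.21 e on C8. The rival path shows -0.19 e on C8 at the transition state of the substituted carbon at terminal nitrogen path and -0.06 e on C4.

Now the two barriers side by side. The barrier in electronic energy above the separated molecules at ωB97M-V/def2-TZVP//B3LYP-D3(BJ)/def2-SVP in the gas phase of the substituted carbon at substituted nitrogen path lies 1.5 kcal/mol below that of the substituted carbon at terminal nitrogen path. The substituted carbon at substituted nitrogen path is favoured over the substituted carbon at terminal nitrogen path, of the paths computed. Between the two triazole products, the reaction energy in electronic energy between the separate, relaxed molecules of the two sides at ωB97M-V/def2-TZVP//B3LYP-D3(BJ)/def2-SVP in the gas phase on the substituted carbon at substituted nitrogen path, -74.6 kcal/mol, is higher than that on the substituted carbon at terminal nitrogen path, -77.1 kcal/mol. For the functional and basis set that produced the geometries, the barrier in electronic energy above the separated molecules at B3LYP-D3(BJ)/def2-SVP in the gas phase on the substituted carbon at terminal nitrogen path, 14.1 kcal/mol, is higher than that on the substituted carbon at substituted nitrogen path, 12.3 kcal/mol.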